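Student: How do I work out how high the barrier is when two molecules swap their amino groups, and what kind of transition state that gives?

Here is the problem in full. The reaction is `[H]/N=[C:2](/C)[NH2:8].C=[C:3](C)[N:7](C)C>>[H]/N=[C:2](\C)[N:7](C)C.C=[C:3](C)[NH2:8]`. How high is the barrier, and what kind of transition state does the reaction have? The RGD1 data set reports no path followed from this saddle point at a DFT level; it assigned the saddle point to this reaction with a trained classifier. The saddle point and the energies are the set's: electronic energies at B3LYP-D3/TZVP in the gas phase, each side as the set optimised it, each molecule on its own. Ours, at B3LYP-D3(BJ)/def2-SVP on the set's geometries, are the bond orders (Wiberg, IAO basis) and the IAO charges.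

Begin with the drawn structures. In `[H]/N=[C:2](/C)[NH2:8]` the carbon C2 carries the amino nitrogen N8, an imine nitrogen and a methyl group. In `C=[C:3](C)[N:7](C)C` the carbon C3 carries the dimethylamino nitrogen N7, a methylene group and a methyl group. In the products N7 sits on C2 and N8 sits on C3. So N7-C2 and C3-N8 form, while C2-N8 and N7-C3 break. The four reacting atoms C2, N8, C3 and N7 make a ring of four atoms at the transition state.

How are the four distances in that ring? The optimised saddle point has 2.14 Å for N7-C2 and 1.56 Å for C3-N8 and 1.54 Å for C2-N8 and 1.82 Å for N7-C3 at the transition state. How do the two new bonds compare? In bond order, the bond order of N7-C2 at the transition state, 0.26, is smaller than that of C3-N8, 0.82. And the two breaking bonds? Here the bond order of N7-C3 at the transition state, 0.54, is smaller than that of C2-N8, 0.83. Where does that place the saddle point overall? The shares say that on average the four forming and breaking bonds stand at 44% of their change in bond order at the transition state, and this is a central transition state.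

How high is the climb? The calculation gives a barrier above the separate reactants that comes to 79.7 kcal/mol. What does the swap itself cost or return? The result is a -0.1 kcal/mol reaction energy. For the back reaction there is a reverse barrier above the separate products that comes to 79.8 kcal/mol.

The answer: a barrier of 79.7 kcal/mol above the separate reactants at B3LYP-D3/TZVP; a central transition state.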